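Which bonds have to be made and broken, and between which named atoms? Read them off the reaction as drawn: `CCOC(=O)[C@:9]1([N+:8](=[O:6])[O-:1])CCCC[CH2:4]1>>CCOC(=O)[C:9]1=[CH:4]CCCC1.[N:8](=[O:6])[OH:1]`. As drawn, from left to right, this step is a five-centre loss of nitrous acid from a nitroalkane.

Start on the left, where you have one molecule, `CCOC(=O)[C:9]1([N+:8](=[O:6])[O-:1])CCCC[CH2:4]1`. It is a saturated six-membered carbon ring with an ethyl ester group and a nitro group on one and the same ring carbon. Now put the labels on it. That carbon is C9, and its nitro group is N8 with O6 and O1, drawn with a positive formal charge on N8 and a negative one on O1. Beside C9 in the ring stands C4, a methylene carbon, and one of its two hydrogens is H4. What do you find on the right? Two molecules, `CCOC(=O)[C:9]1=[CH:4]CCCC1` and `[O:6]=[N:8][OH:1]`. One is a cyclohexene, the other nitrous acid, which is drawn with no formal charges. Which bond is new? H4-O1 forms, and you can see that this oxygen is the one that carried the negative charge. Which bonds are gone? H4-C4 breaks, and C9-N8 breaks. C4-C9 rises to a double bond, the one double bond of the product ring, and the ester group stands at its C9 end.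

The class is one in which one molecule becomes two; geometries, harmonic frequencies and energies are all computed at B3LYP-D3(BJ)/def2-SVP in the gas phase; for both reaction energies the reactant side's energy is taken off the product side's: a difference between the separate, relaxed molecules of the two sides; 298.15 K, every species an ideal gas at 1 atm. In electronic energy the reaction energy is 21.4 kcal/mol, in free energy 4.8 kcal/mol: this step's correction comes to -16.6 kcal/mol. By itself the entropy term is -13.4 kcal/mol: each of the two products has translation and rotation of its own, where the one reactant had a single share; the rest of the correction, -3.2 kcal/mol, is zero-point energy and thermal enthalpy. Across all classes, over 8,144 computed steps in which one molecule becomes two (none larger than 24 non-hydrogen atoms), the median correction is -15.1 kcal/mol, four in five from -17.1 kcal/mol to -13.3 kcal/mol; so a step of no known class is estimated by its electronic reaction energy less 15.1 kcal/mol, with 2.0 kcal/mol as the margin. The margin is too narrow for some kinds of splitting, though, which take off about 18 kcal/mol. In this one class 66 steps are counted: median correction -16.3 kcal/mol, four fifths of them between -17.2 kcal/mol and -15.7 kcal/mol; this step lies inside that range. Knowing the class sharpens the estimate: take 16.3 kcal/mol off the electronic reaction energy of a further step to reach the one in free energy, margin 0.9 kcal/mol (how far that range reaches from its median); the margins told here describe the correction's spread, not the reaction energy's accuracy. On this step, by the count of molecules alone, 21.4 kcal/mol less 15.1 kcal/mol gives 6.3 kcal/mol, 1.5 kcal/mol from the computed 4.8 kcal/mol: inside the count's margin of 2.0 kcal/mol. By the class's median, 21.4 kcal/mol less 16.3 kcal/mol, the estimate for this step is 5.1 kcal/mol: a gap of 0.3 kcal/mol to the computed 4.8 kcal/mol, inside the class's margin of 0.9 kcal/mol; the nearer estimate is the class's.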